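`O=[C:7]1[CH2:2][C@:3](c2ccccc2)(c2ccccc2F)[O:4]1>>O=[C:7]=[O:4].Fc1ccccc1[C:3](c1ccccc1)=[CH2:2]`

`O=[C:7]1[CH2:2][C@@:3](c2ccccc2)(c2ccc(Cl)cc2)[O:4]1>>O=[C:7]=[O:4].Clc1ccc([C:3](c2ccccc2)=[CH2:2])cc1`

As drawn, from left to right, either reaction is a loss of carbon dioxide from a beta-lactone ([2+2] cycloreversion to an alkene).

Same core in the 2-fluorophenyl member and the 4-chlorophenyl member: a beta-lactone ring of four atoms, C7, C2, C3 and O4. C7 is the carbonyl carbon, carrying its exocyclic oxygen, and it is bonded to the ring oxygen O4 and to the methylene carbon C2. C3 is the quaternary carbon: it joins C2 to O4 and carries two aryl groups. One of these is a plain phenyl ring in each molecule.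

Bond changes, for both: C2-C7 breaks and C3-O4 breaks, and no bond forms between atoms that were apart. The ring comes apart into two fragments. C2-C3 rises to a double bond, and O4-C7 rises to a double bond.

The one change is the second aryl group on C3. In the 2-fluorophenyl member it is a phenyl ring with fluorine on the ring carbon next to the one attached to C3. In the 4-chlorophenyl member it is a phenyl ring with chlorine on the ring carbon opposite that attachment point. Either way the group sits directly on C3, an atom that loses its bond to O4, and the halogen stands out on the aryl ring, off the reacting atoms.

Products: carbon dioxide, made of C7, O4 and the carbonyl oxygen, plus a terminal alkene with C2 as its methylene end and C3 bearing the phenyl ring and the halogenated ring.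

At 1.0 kcal/mol or less a gap counts as too close to call; the numbers compared are electronic energies in the gas phase; each structure is the one optimised at B3LYP-D3(BJ)/def2-SVP, whatever the level of its energy; both members' barriers are counted from the reactant at its lowest located minimum.

The 2-fluorophenyl member's barrier stands at 29.7 kcal/mol and the 4-chlorophenyl member's at 27.0 kcal/mol at B3LYP-D3(BJ)/def2-SVP; the 4-chlorophenyl member's is the lower by 2.7 kcal/mol.

At ωB97M-V/def2-TZVP the barrier is 36.8 kcal/mol for the 2-fluorophenyl member and 34.6 kcal/mol for the 4-chlorophenyl member: the 4-chlorophenyl member has the lower barrier, by 2.2 kcal/mol.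

The barriers move by +7.1 kcal/mol for the 2-fluorophenyl member and by +7.6 kcal/mol for the 4-chlorophenyl member between B3LYP-D3(BJ)/def2-SVP and ωB97M-V/def2-TZVP; the gap between the two, counted as the 4-chlorophenyl member's barrier less the 2-fluorophenyl member's, changes from -2.7 kcal/mol to -2.2 kcal/mol, by 0.5 kcal/mol.

Taking the counted pairs of the class together, 196 pairs of 106 reactions, by size, the median move is 6.1 kcal/mol for a barrier and 0.8 kcal/mol for a gap, and eight gaps of ten move by 2.0 kcal/mol or less; 151 of the pairs have a gap that is called at B3LYP-D3(BJ)/def2-SVP: at ωB97M-V/def2-TZVP the order is kept in 119 of these, turned round in 4 and too close to call in 28; this pair is among those counted.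

Should a further pair of this class come up, the estimate of the gap at ωB97M-V/def2-TZVP is the gap at B3LYP-D3(BJ)/def2-SVP, to within 2.0 kcal/mol in eight cases of ten; a barrier by itself moves by 6.1 kcal/mol in the median, at least twice as far as a gap (0.8 kcal/mol); how true either level is lies outside these numbers.

Here the gap moves by 0.5 kcal/mol, which is within the allowance of 2.0 kcal/mol; the order of the two holds, with the 4-chlorophenyl member the lower at B3LYP-D3(BJ)/def2-SVP as at ωB97M-V/def2-TZVP.

How often such an estimate holds was counted on some computed cases of the class; for further cases it may hold less often.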